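Notes to self on the formyl shift in `C=CC(C)(N)C=O`. What the forecaster could see: the two drawn structures, the list of bonds that change, the method and the medium. What it could not see: any energy, any length, any bond order from the calculation. Everything it said had to come from the drawing.

The drawing first. The labelled reaction is `C[C:9](N)([CH:4]=O)[CH:1]=[CH2:5]>>C/[C:9](N)=[CH:1]\[CH2:5][CH:4]=O`. C9 is the quaternary carbon; it carries a methyl group, an amino group, the formyl carbon C4 and the vinyl carbon C1. C5 is the terminal methylene end of the vinyl group. In the product `C/[C:9](N)=[CH:1]\[CH2:5][CH:4]=O` the formyl group sits on C5. C9-C4 breaks. C4-C5 forms. C9-C1 rises to a double bond, and C1-C5 drops to a single bond. The reacting atoms C4, C9, C1 and C5 form a ring of four atoms at the transition state.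

Now the forecast, retold briefly. The forecaster reasoned that a carbon group moving across three carbons should be costly, because the migrating carbon could not overlap well with both ends at once. It thought two features would bring the cost down. The forecaster argued that the carbonyl on C4 could take up electron density from the three-carbon unit during the transit, so that the bridged arrangement would have some bonding of its own. The forecaster also reasoned that the nitrogen lone pair would feed into C9 as C9-C4 stretched, so that the cleaving bond would be polarised and C4 would add to C5 like a nucleophile. On the barrier it therefore expected a value below that of a plain alkyl migration. For the geometry, the forecaster pictured C4 bridging C9 and C5, and it expected both changing bonds to be stretched to nearly equal lengths, with C9-C4 expected to be the shorter of the two. The forecaster thought the step should release energy, and it guessed a central transition state.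

On to the calculation, geometry first. The starting point is C9-C4 measuring 1.53 Å at the reactant end of the path. At the saddle point the optimised structure has C9-C4 measuring 2.06 Å at the transition state. On this bond, the forecast of 2.05 Å for C9-C4 was 0.01 Å too short, which counts as a hit. The partner bond ends as C4-C5 measuring 1.51 Å at the product end of the path. On the way there the saddle point shows C4-C5 measuring 2.00 Å at the transition state. The forecast of 2.15 Å for C4-C5 was 0.15 Å too long, which counts as a hit. Side by side, C4-C5 at the transition state, 2.00 Å, is shorter than C9-C4, 2.06 Å. The guess that C9-C4 would be the shorter of the two did not hold. The structure is a proper saddle point with a single imaginary frequency of 846i cm-1. Within that mode, of the stretching of the two forming and breaking bonds in the imaginary mode, C4-C5 makes up 70%.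

Next question: how far along are the bonds? A convention to fix beforehand: by bond order is meant the Wiberg bond order in the IAO basis, by charge the IAO charge, at B3LYP-D3(BJ)/def2-SVP. The two bonds of the migrating carbon appear as C4-C5 with a bond order of 0.51 at the transition state and C9-C4 with a bond order of 0.39. The three-carbon unit has C9-C1 with a bond order of 1.28 and C1-C5 with a bond order of 1.46. As progress, C4-C5 has made 51% of its change in bond order, and C9-C4 has made 60% of its change in bond order. For the pair, the two forming and breaking bonds have made 55% of their change in bond order on average. As to where the saddle point lies on the path, the blind forecast that the transition state would be central holds: the saddle point is central. Also worth noting for the profile: the path has a single stage.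

Charges, kept for later reference. C4 goes from 0.24 e on C4 at the reactant end of the path to 0.17 e on C4 at the transition state. C9 goes from 0.09 e on C9 at the reactant end of the path to 0.12 e on C9 at the transition state. C5 goes from -0.30 e on C5 at the reactant end of the path to -0.32 e on C5 at the transition state.

Finally the energies. Convention for these notes: the level is M06-2X/def2-TZVP//B3LYP-D3(BJ)/def2-SVP in the gas phase and the energies are given in electronic energy, unless something else is named; a barrier is counted from the minimum at the reactant end of the path. From one end of the path to the other the calculation finds a reaction energy of -7.3 kcal/mol in electronic energy between the minima at the two ends of the path at M06-2X/def2-TZVP//B3LYP-D3(BJ)/def2-SVP in the gas phase. How high is the climb? The computed profile has a 76.4 kcal/mol barrier in electronic energy above the minimum at the reactant end of the path at M06-2X/def2-TZVP//B3LYP-D3(BJ)/def2-SVP in the gas phase. The verdict here: the blind forecast of 33.0 kcal/mol for the barrier in electronic energy above the minimum at the reactant end of the path at M06-2X/def2-TZVP//B3LYP-D3(BJ)/def2-SVP in the gas phase was 43.4 kcal/mol too low.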